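The bonds to sort out all stand in one line: `N[C@H:7]1[CH:3]=[CH:2][CH2:4]1>>N/[CH:7]=[CH:3]\[CH:2]=[CH2:4]`. C7-C4 breaks, and no new link between atoms has to be made. C7-C3 rises to a double bond. C2-C4 rises to a double bond. C3-C2 drops to a single bond.

Read the left side as you read any starting material. It is a cyclobutene: a four-membered carbon ring of C7, C3, C2 and C4, with its one double bond between C3 and C2. C7 carries the amino group and one hydrogen and is a stereocentre, while C4 is a plain methylene with two hydrogens. The bond from nitrogen to C7 stands on both sides of the arrow, unchanged as drawn.

The right side is an open chain of the same four carbons, running C7, C3, C2, C4: a diene with the amino group at one end and a methylene end at the other. Nothing is added and nothing leaves, so the product is an isomer of the reactant. Every hydrogen stays on the carbon that held it. In the product C7 is a double-bond carbon with one hydrogen, and its stereocentre is gone. On the C7-C3 double bond, the amino group and C2 are drawn on the same side.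

Now do the bookkeeping. The left side has one ring and one double bond, and the right side has no ring and two double bonds. Two curved arrows are enough to write the change: one from C7-C4 into C7-C3, one from the C3-C2 double bond into C2-C4. How high is the barrier to that change?

Each number in a solvent rests on single points at the gas-phase geometries, in electronic energy at B3LYP-D3(BJ)/def2-SVP, and is set against the gas phase; the barrier is counted from the minimum at the reactant end of the path; up to 0.5 kcal/mol counts as about the same. For the opening of this ring, the calculation finds a barrier of 36.0 kcal/mol in the gas phase. Acetonitrile leaves the barrier unchanged to the tenth of a kcal/mol in the conductor-like model and raises it by 0.3 kcal/mol in SMD: both count as about the same as in the gas phase. Toluene leaves the barrier unchanged to the tenth of a kcal/mol in the conductor-like model and raises it by 0.4 kcal/mol in SMD: both count as about the same as in the gas phase. Acetonitrile and toluene leave the barrier about where the other does, 0.0 kcal/mol apart, both in the conductor-like model. Charges are IAO charges. The labelled atoms are the ring carbons C7, C3, C2 and C4 as drawn, and the bonds that change at them are C7-C4, C7-C3, C2-C4 and C3-C2. Signs aside, the labelled atoms bear 0.14 e more charge at the transition state than at the reactant end of the path. Take 100 steps computed alike whose labelled atoms bear over 0.10 e more charge, signs aside, at the transition state: acetonitrile in the conductor-like model lowers the barrier in 64 of them, leaves it about the same in 21 and raises it in 15; this step is among the 21 with about the same barrier; in SMD acetonitrile leaves this step's barrier about the same.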